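`CO[C:7]([O:8][CH2:1][C:6](C(C)(C)C)=[CH2:3])=[S:4]>>CO[C:7](=[O:8])[S:4][CH2:3][C:6](C(C)(C)C)=[CH2:1]`

`CO[C:7]([O:8][CH2:1][C:6](c1ccccc1)=[CH2:3])=[S:4]>>CO[C:7](=[O:8])[S:4][CH2:3][C:6](c1ccccc1)=[CH2:1]`

Read from left to right, both reactions drawn here are of one class: each is a [3,3] rearrangement of an O-allylic thiono compound to the S-allylic thiolo compound, drawn as one step.

In both reactions the reacting framework is one chain of six atoms: S4, C7, O8, C1, C6 and C3. Each reactant carries a methoxy group on C7, a carbon that is double-bonded to S4 and single-bonded to O8. O8 is attached to the methylene carbon C1, C1 to C6, and C6 is double-bonded to the terminal methylene carbon C3. The two ends of the chain, S4 and C3, stand unbonded to each other in the reactant. In the same step of each reaction, the new bond S4-C3 forms and O8-C1 breaks. C7-O8 rises to a double bond, S4-C7 drops to a single bond, C1-C6 rises to a double bond and C6-C3 drops to a single bond. The one group that is changed stands on C6: the tert-butyl member carries a tert-butyl group there, the phenyl member a phenyl ring. C6 keeps its three neighbours throughout; it is the atom next to both C1 and C3, the carbons at which one bond breaks and the other forms. Each product is an isomer of its reactant, with S4 joined to C3, C7 double-bonded to O8, and C1 as the terminal methylene carbon.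

The two barriers have the same kind of zero: the reactant at its lowest located minimum; one set of geometries, from B3LYP-D3(BJ)/def2-SVP, serves both levels; all barriers here are electronic energies in the gas phase; a gap is called only where it is larger than 1.0 kcal/mol.

At B3LYP-D3(BJ)/def2-SVP, the tert-butyl member has a barrier of 25.2 kcal/mol and the phenyl member one of 26.3 kcal/mol, a gap of 1.1 kcal/mol with the tert-butyl member as the lower.

At B3LYP-D3(BJ)/def2-TZVP the calculation gives 23.8 kcal/mol for the tert-butyl member and 24.6 kcal/mol for the phenyl member; the gap, 0.8 kcal/mol, is too close to call.

From B3LYP-D3(BJ)/def2-SVP to B3LYP-D3(BJ)/def2-TZVP the tert-butyl member's barrier moves by -1.4 kcal/mol and the phenyl member's by -1.7 kcal/mol; with its sign, as the phenyl member's barrier less the tert-butyl member's, the gap reads +1.1 kcal/mol and then +0.8 kcal/mol: a move of 0.3 kcal/mol.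

Across 143 counted pairs of 121 reactions in this class, a barrier's move has a median size of 1.4 kcal/mol, a gap's move one of 0.3 kcal/mol, and eight of ten gaps move by no more than 0.8 kcal/mol; among the 79 pairs with a called gap at B3LYP-D3(BJ)/def2-SVP the order is the same at B3LYP-D3(BJ)/def2-TZVP for 63, the other way round for none and too close to call for 16; this pair is among those counted.

Should a further pair of this class come up, what the gap is at B3LYP-D3(BJ)/def2-SVP serves as the estimate at B3LYP-D3(BJ)/def2-TZVP, and eight of ten stay within 0.8 kcal/mol of that; a single barrier is another matter: its median move, 1.4 kcal/mol, is at least twice the gap's, 0.3 kcal/mol; what is counted is what the change of level does to a pair's gap, not the error of either level.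

Worked on this pair: a move of 0.3 kcal/mol, within the allowance of 0.8 kcal/mol; the tert-butyl member has the lower barrier at B3LYP-D3(BJ)/def2-SVP; at B3LYP-D3(BJ)/def2-TZVP the two are too close to call.

How often such an estimate holds was counted on some computed cases of the class; for further cases it may hold less often.

The members are compared by their chair transition states, and the boat ones are left out.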